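Consider the exchange `C[CH:9](C)O.N[NH:6][CH:1]=O>>C[C:9](C)(O)[CH:1]=O.N[NH2:6]` between the alcohol `C[CH:9](C)O` and the formyl hydrazide `N[NH:6][CH:1]=O`. How high is the barrier, and which of the two forming bonds, H9-N6 or C9-C1, has made the greater share of its change at the transition state? The convention for the answer comes next. Bond orders (Wiberg, IAO basis) and IAO charges are ours, at B3LYP-D3(BJ)/def2-SVP on the geometries of the RGD1 data set. The saddle point and the energies are that set's own: electronic energies at B3LYP-D3/TZVP in the gas phase, each side as the set optimised it, each molecule on its own. The set assigned the saddle point to this reaction with a trained classifier, and it reports no path followed from it at a DFT level.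

The drawn structures fix the bookkeeping. C9 carries two methyl groups, a hydroxyl group and H9; C1 is the formyl carbon, bonded to N6. Between reactants and products C9-H9 breaks and N6-C1 breaks, while C9-C1 forms and H9-N6 forms. The reacting atoms C9, H9, N6 and C1 make up a ring of four atoms at the transition state.

The forecaster reasoned that a four-centre exchange of sigma bonds between closed-shell molecules should be very costly. It reasoned that the hydroxyl group on C9, the formyl carbon and the amino group next to N6 would each ease the climb somewhat. The forecaster expected the amide bond N6-C1 to be substantially cleaved at the saddle point. The forecaster thought C9-C1 should remain long, since H9 would have to clear the space between the two carbons.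

For the height of the climb the calculation finds a 76.9 kcal/mol barrier above the separate reactants. The blind forecast of 88.0 kcal/mol for the barrier came out 11.1 kcal/mol too high. The two sides differ by a 15.9 kcal/mol reaction energy. The way back has a reverse barrier above the separate products that comes to 61.0 kcal/mol.

The geometry of the ring is the next question. The optimised saddle point has C9-C1 at 2.27 Å and H9-N6 at 1.16 Å and C9-H9 at 1.60 Å and N6-C1 at 1.59 Å at the transition state. Concerning the new carbon-carbon contact, the forecast of 2.20 Å for C9-C1 came out 0.07 Å too short, which counts as a hit. On the amide bond: the forecast of 2.10 Å for N6-C1 came out 0.51 Å too long.

What remains is how far the two forming bonds have come. In bond order, H9-N6 stands at 61% of its change in bond order, and C9-C1 stands at 33% of its change in bond order. Over the whole ring, the four forming and breaking bonds have made 52% of their change in bond order on average.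

The answer: a barrier of 76.9 kcal/mol above the separate reactants at B3LYP-D3/TZVP; H9-N6 further along than C9-C1 at the transition state.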